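One bond has to be made and one broken in `CS[C:3](=[S:4])[O:6][c:9]1ccccc1OC(C)=O>>CS[C:3]([S:4][c:9]1ccccc1OC(C)=O)=[O:6]`: C9-S4 forms and C9-O6 breaks. As drawn, from left to right, this step is a 1,3 shift of an aryl group from oxygen to sulfur in O-aryl thiono compounds. The ring carbon C9 starts out bonded to O6 and ends up bonded to S4, while the ester group stays on the neighbouring ring carbon in both structures. Around C3 the drawn bonds trade places: C3-S4 drops to a single bond and O6-C3 rises to a double bond, so the thiono group of the reactant becomes a carbonyl group bearing two sulfur atoms in the product.

The saddle point that connects the two structures and the minima on both sides were optimised at B3LYP-D3(BJ)/def2-SVP, and every further level in this account is a single point on those geometries. How high is the barrier for this step at the level of the geometry? How far does that number differ when the energy is taken at other levels, with other functionals and other basis sets? And what becomes of the reaction energy between the reactant and the product? Unless something else is named, an energy here is an electronic energy at B3LYP-D3(BJ)/def2-SVP in the gas phase and a barrier is counted from the reactant at its lowest located minimum.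

Take the shifts one level at a time, each counted from the level of the geometry. With the first single point, in electronic energy in the gas phase, the change from B3LYP-D3(BJ)/def2-SVP to B3LYP/6-31G(d)//B3LYP-D3(BJ)/def2-SVP lowers the barrier, counted from the reactant at its lowest located minimum, by 1.5 kcal/mol. A second functional comes next, and here in electronic energy in the gas phase, the change from B3LYP-D3(BJ)/def2-SVP to PBE0-D3(BJ)/def2-TZVP//B3LYP-D3(BJ)/def2-SVP lowers the barrier, counted from the reactant at its lowest located minimum, by 1.9 kcal/mol. Two further levels share a third functional and differ in basis set. With the first of the pair, in electronic energy in the gas phase, the change from B3LYP-D3(BJ)/def2-SVP to ωB97X-D/6-311+G(d,p)//B3LYP-D3(BJ)/def2-SVP moves the barrier, counted from the reactant at its lowest located minimum, by 0.8 kcal/mol: the two values count as about the same. With the second of the pair, in electronic energy in the gas phase, the change from B3LYP-D3(BJ)/def2-SVP to ωB97X-D/def2-TZVP//B3LYP-D3(BJ)/def2-SVP raises the barrier, counted from the reactant at its lowest located minimum, by 1.1 kcal/mol.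

Then come the barriers themselves, with the geometry's own level in front and the others in the same order. For this step, on the geometries optimised at B3LYP-D3(BJ)/def2-SVP, the saddle point's and those of the minima on both sides, the barrier in electronic energy above the reactant at its lowest located minimum in the gas phase comes to 42.7 kcal/mol at B3LYP-D3(BJ)/def2-SVP, 41.2 kcal/mol at B3LYP/6-31G(d), 40.8 kcal/mol at PBE0-D3(BJ)/def2-TZVP, 43.5 kcal/mol at ωB97X-D/6-311+G(d,p) and 43.8 kcal/mol at ωB97X-D/def2-TZVP.

The remaining question concerns the product set against the reactant. The calculation places the two apart with a reaction energy that comes to -12.7 kcal/mol between the reactant and the product, each at its lowest located minimum, in electronic energy at B3LYP-D3(BJ)/def2-SVP in the gas phase. The first single point supplies a reaction energy that comes to -13.1 kcal/mol between the reactant and the product, each at its lowest located minimum, in electronic energy at B3LYP/6-31G(d)//B3LYP-D3(BJ)/def2-SVP in the gas phase. The second functional supplies a reaction energy that comes to -15.5 kcal/mol between the reactant and the product, each at its lowest located minimum, in electronic energy at PBE0-D3(BJ)/def2-TZVP//B3LYP-D3(BJ)/def2-SVP in the gas phase. The first of the closing pair gives a reaction energy that comes to -14.9 kcal/mol between the reactant and the product, each at its lowest located minimum, in electronic energy at ωB97X-D/6-311+G(d,p)//B3LYP-D3(BJ)/def2-SVP in the gas phase. The second of that pair gives a reaction energy that comes to -15.2 kcal/mol between the reactant and the product, each at its lowest located minimum, in electronic energy at ωB97X-D/def2-TZVP//B3LYP-D3(BJ)/def2-SVP in the gas phase.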